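`COC(OC)[C:5]1=[CH:2][C:3](=O)[C:4]1(C)C`

Two methyl groups on C4 and a dimethoxymethyl group on C5 stand out in `COC(OC)[C:5]1=[CH:2][C:3](=O)[C:4]1(C)C>>COC(OC)[C:5]([CH:2]=[C:3]=O)=[C:4](C)C`. As drawn, from left to right, this step is an electrocyclic ring opening of a cyclobutenone to a vinylketene.

The reactant is a ring of four carbons: C2, C3, C4 and C5. C3 is the ketone carbon and carries the carbonyl oxygen. C2 bears the one hydrogen on the ring and is joined to C5 by the ring double bond, and C3 stands directly beside C2. C4 has four bonds to carbon: one to C3, one to C5 and one to each methyl group, so it bears no hydrogen. C5 bears no hydrogen either. Beyond its two ring bonds it carries the carbon of the side chain, which holds two methoxy groups and one hydrogen. The methyl groups and the side chain are outside the set of reacting atoms, and each stays on the atom that bears it in the reactant.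

C3-C4 breaks, and the ring opens. C3-C2 rises to a double bond, C5-C4 rises to a double bond, and C2-C5 drops to a single bond. No bond links two atoms that were apart in the reactant. The product is an open chain with a ketene at one end: C3 now bears just C2 and its oxygen, and C4 holds its two methyl groups at the end of a new double bond to C5.

Gas phase, electronic energies, barriers from the reactant at its lowest located minimum; the geometries come from B3LYP-D3(BJ)/def2-SVP. Between B3LYP/def2-SVP and B3LYP-D3(BJ)/def2-SVP this step's barrier moves by -0.8 kcal/mol: from 28.4 kcal/mol to 27.6 kcal/mol. Its class, 578 steps computed alike, has a median of -0.5 kcal/mol for that change, with eight of ten from -1.3 kcal/mol to +0.1 kcal/mol: this step lies inside that span. Between B3LYP/def2-SVP and B3LYP-D3(BJ)/def2-SVP the class's median move is small, -0.5 kcal/mol: on a next step of this class computed alike it is the allowance that counts: 0.8 kcal/mol around the barrier at B3LYP/def2-SVP with the median added, as in eight of ten or more of these steps. On this step itself 28.4 kcal/mol with the median added gives 27.9 kcal/mol, 0.3 kcal/mol from the 27.6 kcal/mol at B3LYP-D3(BJ)/def2-SVP: within that allowance.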